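Notes to self on the ring closure of `[CH2:6]=[C:3](O)/[C:4](O)=[N:1]/C` to `C[N:1]1[CH2:6][C:3](O)=[C:4]1O`. The forecaster thought at once of a four-electron ring closure of the chain N1, C4, C3, C6. It reasoned that the two ends of this chain would twist toward each other until they bond. What the drawings show is plain enough. C6-N1 forms, and with it a ring of four atoms closes. C3-C6 drops to a single bond, C4-C3 rises to a double bond, and C4-N1 drops to a single bond. The two hydroxyl groups stay on C3 and C4, and the methyl group stays on N1.

On the cost, the forecaster argued that two things would make the step expensive. The forecaster held that the small ring with a double bond inside it should be much less comfortable than the open conjugated chain. It reasoned further that the transition state would have to pay for giving up the conjugation and for the twisting of the ends. In the forecaster's view the hydroxyl groups would neither help nor hurt much, and the methyl group was thought to get in the way only slightly. From all this a high barrier was expected.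

On the position of the saddle point, the forecaster inferred that a costly product should pull the transition state toward the product side. The forecaster concluded that the new bond should already be fairly short there, though still longer than the finished single bond.

Now the calculation, geometry first. The reacting atoms form a ring of four at the saddle point, and the path runs in one stage. The calculation gives C6-N1 at 2.02 Å at the transition state, to be set beside C6-N1 at 1.50 Å at the product end of the path. The mode that carries the molecule across has a single imaginary frequency of 617i cm-1.

To see how the bonds stand I need one convention: bond orders are Wiberg bond orders in the IAO basis and charges are IAO charges, at B3LYP-D3(BJ)/def2-SVP. The calculation gives C6-N1 with a bond order of 0.59 at the transition state, and C6-N1 has made 58% of its change in bond order. Around the rest of the ring it finds C3-C6 with a bond order of 1.27, C4-C3 with a bond order of 1.38 and C4-N1 with a bond order of 1.33. For the two ends that meet, the calculation puts a charge of -0.36 e on C6 at the reactant end of the path and a charge of -0.33 e on N1. At the saddle point it gives a charge of -0.17 e on C6 at the transition state and a charge of -0.27 e on N1.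

Then the energies, and again a convention to write down once: barriers are counted from the minimum at the reactant end of the path; unless something else is named they are given in electronic energy, in the gas phase, at ωB97M-V/def2-TZVP//B3LYP-D3(BJ)/def2-SVP. The calculation gives a 59.3 kcal/mol barrier in electronic energy above the minimum at the reactant end of the path at ωB97M-V/def2-TZVP//B3LYP-D3(BJ)/def2-SVP in the gas phase. For the whole step it gives a reaction energy of 29.6 kcal/mol in electronic energy between the minima at the two ends of the path at ωB97M-V/def2-TZVP//B3LYP-D3(BJ)/def2-SVP in the gas phase.

Verdicts, item by item. On the length of the new bond: the blind forecast of 2.05 Å for C6-N1 at the transition state came out 0.03 Å too long, which counts as a hit. On where the saddle point lies along the path: the blind forecast that the transition state would be late does not hold: the saddle point is central. On the height of the climb: the blind forecast of 45.0 kcal/mol for the barrier in electronic energy above the minimum at the reactant end of the path at ωB97M-V/def2-TZVP//B3LYP-D3(BJ)/def2-SVP in the gas phase came out 14.3 kcal/mol too low.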